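Groups around the reacting atoms, straight from the drawing: `C([C@@H]([C@H](C(F)(F)F)C)c1ccc(Cl)cc1)(=O)N(c1[c:6]c([C@@H](CC(=O)O)C2CC2)ccc1Cl)C[CH:2]=[CH2:5]>>c1([c:6]2c(N(C(=O)[C@H](c3ccc(Cl)cc3)[C@@H](C)C(F)(F)F)C[CH:2][CH2:5]2)c(cc1)Cl)[C@@H](CC(O)=O)C1CC1`. C6 is the radical carbon of the aryl ring. One ring neighbour of C6 carries the amide nitrogen, and the other carries the side chain with the cyclopropyl group and the carboxylic acid. A chlorine sits on the ring carbon on the far side of the nitrogen-bearing carbon. That nitrogen also holds the acyl group and the allyl group. The allyl methylene links the nitrogen to C2, and C2 is double-bonded to C5, the terminal methylene carbon. C2 carries one hydrogen and C5 carries two.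

In kind, the step is an attack of an aryl radical on an allyl group that closes a six-membered ring.

C5-C6 forms, C5-C2 falls to a single bond, and no bond breaks as drawn. In the product, C2 is the radical carbon, inside the new ring. Open questions for later me: what does the double bond look like in the reactant? How far apart are C5 and C6 at the saddle point, and what has become of C5-C2 there? How high does the barrier lie, and where does the step finish?

The drawn double bond has C5-C2 of length 1.32 Å at the reactant end. The two bonds in question then show C5-C6 of length 2.32 Å at the saddle beside C5-C2 at 1.35 Å at the transition state. The new ring has a C5-C6 separation of 1.51 Å at the path's product end and a C5-C2 distance of 1.49 Å in the path's last minimum.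

Now the energies, and for them gas-phase electronic energy is meant, measured from the minimum at the start of the path. Energies and coordinates rest on OrbMol v2, a neural network potential. The climb comes out as a barrier of 5.5 kcal/mol. For the finish, the calculation puts the step at a reaction energy of -35.4 kcal/mol, from one end of the path to the other. The path began from a single starting conformer. The potential was built to copy ωB97M-V in def2-TZVPD.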